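A: Start with what sits on the reacting atoms in `COC[C:4](=O)[C@@:3]1(C)[CH:2]=[CH:1][CH:9]=[CH:8]1>>COC[C:4](=O)[C@@H:2]1[C:3](C)=[CH:8][CH:9]=[CH:1]1`. On the left, the ring carbon C3 is saturated and carries the methyl group and the ketone carbon C4. Its ring neighbour C2 carries one hydrogen.

B: And on the right?

A: C2 holds that hydrogen and C4, and C3 is a double-bond carbon bearing the methyl group.

B: Which bonds change?

A: C4-C2 forms and C4-C3 breaks. C3-C8 and C1-C9 rise to a double bond. C2-C1 and C9-C8 drop to a single bond.

A: As drawn, from left to right, this step is a [1,5]-sigmatropic shift of an acyl group around a cyclopentadiene ring.

B: What should the structures alone promise for the climb?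

A: The forecaster reasoned that the carbonyl carbon should offer a low-lying empty orbital to the allylic part of the ring. The forecaster pictured a bridged transition state with C4 partly bonded to C3 and C2. The forecaster argued that the methyl group on C3 should help a little further by stabilising the electron-poor character at the migration origin.

B: And the energy of the step itself?

A: The forecaster thought that the methyl group should stabilise the alkene once it stands on a double-bond carbon. The ketone group should also be better placed on a carbon bearing a hydrogen. The forecaster concluded that the product should lie below the reactant.

B: Now the calculation. How high is the saddle point?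

A: Barriers are counted from the reactant at its lowest located minimum; unless something else is named they are given in electronic energy, in the gas phase, at ωB97M-V/def2-TZVP//B3LYP-D3(BJ)/def2-SVP. The calculation gives a barrier of 22.9 kcal/mol in electronic energy above the reactant at its lowest located minimum at ωB97M-V/def2-TZVP//B3LYP-D3(BJ)/def2-SVP in the gas phase. The blind forecast of 20.0 kcal/mol for the barrier in electronic energy above the reactant at its lowest located minimum at ωB97M-V/def2-TZVP//B3LYP-D3(BJ)/def2-SVP in the gas phase came out 2.9 kcal/mol too low.

B: That is the bare electronic energy. Which kind comes next?

A: Zero-point energy is the vibrational energy that a molecule keeps even at absolute zero. Its inclusion leaves a barrier of 22.1 kcal/mol in electronic energy with zero-point energy above the reactant at its lowest located minimum at ωB97M-V/def2-TZVP//B3LYP-D3(BJ)/def2-SVP in the gas phase.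

B: Enthalpy?

A: Next comes a barrier of 21.9 kcal/mol in enthalpy above the reactant at its lowest located minimum at ωB97M-V/def2-TZVP//B3LYP-D3(BJ)/def2-SVP in the gas phase.

B: And free energy?

A: Here we have a barrier of 22.7 kcal/mol in free energy (harmonic, 1 atm) above the reactant at its lowest located minimum at ωB97M-V/def2-TZVP//B3LYP-D3(BJ)/def2-SVP in the gas phase. The other standard state brings a barrier of 22.7 kcal/mol in free energy (harmonic, 1 M) above the reactant at its lowest located minimum at ωB97M-V/def2-TZVP//B3LYP-D3(BJ)/def2-SVP in the gas phase.

B: How do the low modes enter?

A: Their treatment yields a barrier of 22.5 kcal/mol in free energy (low modes after Grimme, 1 atm) above the reactant at its lowest located minimum at ωB97M-V/def2-TZVP//B3LYP-D3(BJ)/def2-SVP in the gas phase. Its counterpart at the other standard state is a barrier of 22.5 kcal/mol in free energy (low modes after Grimme, 1 M) above the reactant at its lowest located minimum at ωB97M-V/def2-TZVP//B3LYP-D3(BJ)/def2-SVP in the gas phase.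

B: Where does the step lead?

A: The path ends with a reaction energy in electronic energy between the minima at the two ends of the path at ωB97M-V/def2-TZVP//B3LYP-D3(BJ)/def2-SVP in the gas phase that comes to -2.4 kcal/mol. The same minima show a reaction energy in electronic energy between the minima at the two ends of the path at B3LYP-D3(BJ)/def2-SVP in the gas phase that comes to -3.1 kcal/mol.

B: And the separate molecules?

A: They show a reaction energy in electronic energy between the separate, relaxed molecules of the two sides at ωB97M-V/def2-TZVP//B3LYP-D3(BJ)/def2-SVP in the gas phase that comes to -2.3 kcal/mol. The blind forecast of -3.0 kcal/mol for the reaction energy in electronic energy between the separate, relaxed molecules of the two sides at ωB97M-V/def2-TZVP//B3LYP-D3(BJ)/def2-SVP in the gas phase came out 0.7 kcal/mol too low, which counts as a hit.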